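Which bonds are made and broken, and between which labelled atoms, in the step `C[CH2:9][CH:8](C)[CH:7](C)[NH:3]N>>C/[CH:7]=[CH:8]\C.C[CH2:9][NH:3]N`? The class of this step gathers steps that start from one molecule, drawn from two public data sets and recomputed at one level, in each of which, as here, a carbon-nitrogen bond forms, a carbon-carbon bond breaks, a carbon-nitrogen bond breaks and a carbon-carbon single bond becomes a double bond. In the steps of one class the same bonds change and the same ones share an atom; the members have at most 10 non-hydrogen atoms.

The reactant `C[CH2:9][CH:8](C)[CH:7](C)[NH:3]N` is a monosubstituted hydrazine: N3 carries one hydrogen, a terminal amino group and a branched carbon chain attached through C7. In that chain C7 bears a methyl group and one hydrogen, its neighbour C8 also bears a methyl group and one hydrogen, and C9 is a methylene carbon that ends in a methyl group. N3 and C9 stand two carbons apart, joined through C7 and C8.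

C9-N3 forms. C8-C9 breaks, and C7-N3 breaks. C7-C8 rises to a double bond. At the saddle point the reacting atoms C7, C8, C9 and N3 form a ring of four atoms.

The one molecule gives two: the butene `C/[CH:7]=[CH:8]\C` and the ethylhydrazine `C[CH2:9][NH:3]N`. In the butene, C7 and C8 each bear one methyl group and one hydrogen on the new double bond, and the two methyl groups stand on the same side as drawn. In the ethylhydrazine, N3 now bears C9 in place of C7.

B3LYP-D3(BJ)/def2-SVP for energies, geometries and harmonic frequencies alike, an ideal gas at 298.15 K and 1 atm; in this class one molecule passes through the saddle point, and barriers count from the minimum at the reactant end of the path. The Gibbs free energy of activation is the electronic barrier plus the changes in zero-point energy and thermal enthalpy, plus the entropy term, which is minus the temperature times the change in entropy. For this step the calculation gives 98.7 kcal/mol in electronic energy and 94.1 kcal/mol in free energy: its correction is -4.6 kcal/mol. A lone molecule gives up neither its translation nor much of its rotation on the way up, so the entropy term stays small: -0.8 kcal/mol. 387 of this class's steps give a median correction of -1.9 kcal/mol; their middle four fifths span -3.4 kcal/mol to -0.8 kcal/mol; the step told here lies under that range. On a further step of the class take 1.9 kcal/mol off the electronic barrier and keep a margin of 1.5 kcal/mol: that held in at least four of five counted steps. Applied here the rule yields 96.8 kcal/mol, the calculation 94.1 kcal/mol; that leaves 2.7 kcal/mol, which is outside the margin.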